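`COC[C:4]1=[CH:9][C@H:1](c2ccccc2)[N:2]=[N:7][CH2:8]1`

A phenyl group sits on C1 and a methoxymethyl group sits on C4 of the reactant `COC[C:4]1=[CH:9][C@H:1](c2ccccc2)[N:2]=[N:7][CH2:8]1`, and these are the two substituents other than hydrogen on the reacting carbons. The reaction as drawn is `COC[C:4]1=[CH:9][C@H:1](c2ccccc2)[N:2]=[N:7][CH2:8]1>>COC[C:4](/[CH:9]=[CH:1]/c1ccccc1)=[CH2:8].[N:2]#[N:7]`. The step drawn here, read from left to right, is a retro-Diels-Alder loss of dinitrogen from a 3,6-dihydropyridazine to a diene. The reactant is a six-membered ring of four carbons and two adjacent nitrogens. That ring holds two double bonds as drawn, one between the two nitrogens and one between two of the carbons. C1 carries the phenyl group and one hydrogen, and it is bonded to both N2 and C9. C1 is also drawn as a stereocentre with a defined configuration. N2 is doubly bonded to N7, and neither nitrogen carries a hydrogen or a substituent. N7 is bonded to C8, a methylene carbon that links the nitrogen to C4. C4 is doubly bonded to C9, which carries one hydrogen. The methoxymethyl group is attached to C4 through its own methylene carbon, and its oxygen takes part in none of the bond changes. C1-N2 joins one nitrogen to the carbon that bears the phenyl group. C8-N7 joins the other nitrogen to the methylene carbon next to C4. The methoxymethyl group therefore stands on neither carbon that loses a nitrogen, and C4 is directly bonded to one of them, C8. Two bonds break in this step, C1-N2 and C8-N7, and the ring opens. The two nitrogens leave as dinitrogen, `[N:2]#[N:7]`, and N7-N2 rises to a triple bond. The four carbons C8, C4, C9 and C1 stay bonded as a chain. C4-C8 rises to a double bond, C1-C9 rises to a double bond, and C9-C4 drops to a single bond. The chain of the diene `[CH2:8]=[C:4](/[CH:9]=[CH:1]/c1ccccc1)COC` thus runs from the methylene end at C8 through C4 and C9 to C1. C4 still bears the methoxymethyl group, C9 and C1 bear one hydrogen each, and the phenyl group stands on C1 at the far end of the chain. The diene has no stereocentre at C1, and its C1-C9 double bond is drawn trans. Counted from the minimum at the reactant end of the path, the energies are electronic, at B3LYP-D3(BJ)/def2-SVP in the gas phase; how far a bond has come is measured by the share made of its change in Wiberg bond order from end to end of the path. 5.9 kcal/mol up to the saddle point, -37.2 kcal/mol from end to end of the path. The saddle point has C1-N2 at 1.89 Å (bond order 0.55) and C8-N7 at 1.70 Å (bond order 0.70). The 274 steps of its class, computed alike, have a median of 38% for how far the two breaking bonds have come at the saddle point, and eight of ten lie between 35% and 41%; here it is 34% on the mean: this step lies at the lower edge of that span, within a point of its end. These steps split at their median reaction energy, -31.5 kcal/mol: the more downhill half has its saddle points at a median of 38%, the other half at 39%: within a point of each other: in this class the two halves do not part; this step is of the more downhill half. Over 87 classes computed alike the classes' saddle points lie at a median of 27% in the most downhill third of the classes, by their median reaction energies (-107.9 kcal/mol to -31.5 kcal/mol), of 39% in the middle third and of 51% in the third at the uphill end (-9.5 kcal/mol to +39.7 kcal/mol); this step's class, at -31.5 kcal/mol, stands in the first third; for related steps textbooks know this direction, the more downhill the earlier the saddle point, as the Hammond postulate. Within 3 points of the median of this step's class: there lie eight of ten or more of its steps, and so much a next step of the class has to allow for.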